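Student: What has to happen to the bonds in `C/[N:9]=[C:2](\C(F)(F)F)[CH-:3][N+:6]#[C:8]C(F)(F)F>>C[n:9]1[c:2](C(F)(F)F)[cH:3][n:6][c:8]1C(F)(F)F`, and how far does the barrier of this step move between two kinds of calculation?

Tutor: One bond has to be made, C8-N9, and none has to be broken outright. The step drawn here, read from left to right, is a ring closure of a C-imidoyl nitrile ylide to an imidazole. The reactant is an open chain that runs through N9, C2, C3, N6 and C8. N9 bears a methyl group and is double-bonded to C2. C2 carries a trifluoromethyl group and is joined by a single bond to C3. C3 bears one hydrogen and the formal negative charge. N6 bears the formal positive charge and is triple-bonded to C8, the far end of the chain, which carries the second trifluoromethyl group. The new C8-N9 bond closes a five-membered ring. In that ring C2-N9 drops to a single bond, C3-C2 rises to a double bond, and C8-N6, triple in the reactant, is a double bond. N9 is now a ring nitrogen bonded to C2, C8 and its methyl group, C8 is a ring carbon bonded to N6 and N9, and the product carries no formal charge. On geometries from B3LYP-D3(BJ)/def2-SVP throughout: electronic energies in the gas phase, with barriers from the reactant at its lowest located minimum. 1.6 kcal/mol at B3LYP-D3(BJ)/def2-SVP, 1.3 kcal/mol at ωB97M-V/def2-TZVP: this step's barrier moves by -0.3 kcal/mol between the two. The moves of 77 steps computed alike in its class have the median -0.5 kcal/mol; between -1.1 kcal/mol and +1.0 kcal/mol fall eight of ten moves: this step lies inside that span. In the median the class hardly moves, by -0.5 kcal/mol: what matters is the allowance; the ωB97M-V/def2-TZVP barrier of a next step computed alike is estimated from its B3LYP-D3(BJ)/def2-SVP barrier by adding the class's median, and 1.5 kcal/mol is the allowance: no fewer than eight of ten counted steps lay within the allowance. Left as it stands, this step's 1.6 kcal/mol at B3LYP-D3(BJ)/def2-SVP lies 0.3 kcal/mol from its barrier at ωB97M-V/def2-TZVP; the sum with the median, 1.1 kcal/mol, is 0.2 kcal/mol off, within the allowance. This step is itself among the 77 steps counted.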